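The reaction `C[Se@:3](=[O:9])[CH2:7][CH2:5]C1CC1>>C[Se:3][OH:9].C1CC1[CH:5]=[CH2:7]` turns on these bonds: H5-O9 forms, H5-C5 breaks and C7-Se3 breaks.

As drawn, from left to right, this step is a selenoxide syn elimination.

What is the reactant? It is one neutral molecule, `C[Se@:3](=[O:9])[CH2:7][CH2:5]C1CC1`. Se3 carries a methyl group, O9 through a double bond, and C7, and it is drawn with a defined configuration. C7 is a methylene carbon. Its neighbour C5 is also a methylene carbon, and it bears H5, one further hydrogen and a cyclopropyl group.

How are the reacting atoms linked? Read along the drawn bonds, they run O9, Se3, C7, C5, H5, so the oxygen and the hydrogen that have to be joined stand at the two ends of this chain.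

Which changes does the step ask for? H5 passes from carbon to oxygen: H5-C5 breaks and H5-O9 forms. C7-Se3 breaks, which parts the selenium fragment from the carbon chain. C5-C7, a single bond in the reactant, rises to a double bond, and Se3-O9 drops from a double to a single bond.

What stays as drawn? The methyl group on Se3 stays in place. The three-membered ring on C5 also stays whole, and none of its bonds stands among those that change.

What comes out? Two molecules form, `C[Se:3][OH:9]` and `[CH2:7]=[CH:5]C1CC1`. In the first, Se3 bears the methyl group and O9, and O9 now bears the former H5. In the second, the new double bond joins C5 and C7, which leaves C7 as a terminal methylene carbon and C5 with one hydrogen beside the cyclopropyl group.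

The geometries come from B3LYP-D3(BJ)/def2-SVP; the barriers, electronic energies in the gas phase, count from the reactant at its lowest located minimum.

The barrier of this step: 19.5 kcal/mol at B3LYP-D3(BJ)/def2-SVP; 22.4 kcal/mol at B3LYP-D3(BJ)/def2-TZVP; the move, +2.9 kcal/mol.

That move has a median of +2.6 kcal/mol in its class (57 steps computed alike) and runs from +1.7 kcal/mol to +3.2 kcal/mol in eight of ten: this step lies inside that span.

What to allow for on a next step of this class computed alike: 0.9 kcal/mol around the barrier at B3LYP-D3(BJ)/def2-SVP with the class's median added, as in eight of ten or more of these steps.

This step's own sum, 22.1 kcal/mol, misses its barrier at B3LYP-D3(BJ)/def2-TZVP by 0.3 kcal/mol: within the allowance; with nothing added the two barriers lie 2.9 kcal/mol apart; this step is one of the 57 steps counted.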